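`N[C:9](O)=[O:7].C=[CH2:4]`

Which bonds have to be made and broken here: C9-C4, O7-H4, C4-H4, C9-O7? You read them off the reaction as drawn: `N[C:9](O)=[O:7].C=[CH2:4]>>C=[CH:4][C:9](N)(O)[OH:7]`. This step is classed by the bonds that change in it: a carbon-carbon bond forms, a hydrogen-oxygen bond forms, a carbon-hydrogen bond breaks and a carbon-oxygen double bond becomes a single bond; the other members are steps that start from two molecules, taken from a public data set and computed anew, that share this pattern. The class takes in which changing bonds share an atom and leaves out all else in a structure; in size the members go up to 10 non-hydrogen atoms.

What do you have on the left? One molecule is carbamic acid, `N[C:9](=[O:7])O`: its carbon C9 bears an amino group, a hydroxyl group and the doubly bonded oxygen O7. The other is ethene, `C=[CH2:4]`: C4 is one of its two carbons and bears H4, one further hydrogen and the double bond to a methylene end. What happens between them? C9-C4 forms. C4-H4 breaks. O7-H4 forms. C9-O7 drops to a single bond. Which atoms take part at the saddle point? C9, C4, H4 and O7, the reacting atoms, form a ring of four atoms there. And what is new in the product, `C=[CH:4][C:9](N)(O)[OH:7]`? C4 now bears C9 where H4 stood, as part of a vinyl group; C9 bears that vinyl group, the amino group and two hydroxyl groups, one of them O7 with the former H4 on it.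

The two barriers are taken from the separated molecules; one level serves throughout, B3LYP-D3(BJ)/def2-SVP in the gas phase, for geometries and harmonic frequencies too; in this class two molecules meet at the saddle point. No vibration is ever at rest; what all of them keep at absolute zero is the zero-point energy, and its change enters the barrier. With zero-point energy the barrier of this step reads 71.6 kcal/mol, in electronic energy 73.5 kcal/mol: they differ by the correction, -1.9 kcal/mol. In the 86 steps counted for this class the median correction is -2.0 kcal/mol, four in five from -2.9 kcal/mol to -1.0 kcal/mol; this step's correction lies inside that range. For a further step of the class: its electronic barrier less 2.0 kcal/mol, margin 1.0 kcal/mol: enough in at least four of five counted steps. On this step the rule predicts 71.5 kcal/mol, the calculation finds 71.6 kcal/mol, 0.1 kcal/mol away, inside the margin.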